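The named atoms are where I start, in `CC1([CH2:11][CH2:6][NH2:5])CO1>>[NH2+:5]=[CH-:6].CC1([CH3:11])CO1`, the first reaction, and in `C=[C:9]([N:7]=O)[C:1](=O)[O:4]C>>C[O:4][N:7]=O.C=[C:9]=[C:1]=O`, the second reaction. The molecule on the left of the first reaction is `CC1([CH2:11][CH2:6][NH2:5])CO1`, an epoxide with a side chain, and I will call it the amino epoxide. N5 is the nitrogen of a primary amine group at the tip of that chain, bound to one carbon and two hydrogens. C6 is the methylene carbon that carries N5, and H6 is one of the two hydrogens on C6. C11 is the next methylene carbon along, and it ties C6 to the ring. The ring has three atoms, two carbons and one oxygen, and the ring carbon that holds C11 also holds a methyl group. Its other ring carbon is a plain methylene. None of the ring atoms has a label.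

The molecule on the left of the second reaction is `C=[C:9]([N:7]=O)[C:1](=O)[O:4]C`, which I will call the nitroso ester. C9 is the inner carbon of a carbon-carbon double bond whose outer end is a methylene group. C9 carries two further groups. One is a nitroso group, bound to C9 through N7, and N7 holds a double bond to its own oxygen. The other is a methyl ester, bound to C9 through its carbonyl carbon C1. O4 is the single-bonded oxygen of that ester, sitting between C1 and the methyl group. C1 has three neighbours: C9, O4 and the carbonyl oxygen. All the hydrogens of this molecule sit on the methylene end and on the methyl group, and none of them has a label.

Now read the amino epoxide from left to right. C11-C6 breaks, which cuts the side chain between its two methylene carbons. C6-H6 breaks too, and C11-H6 forms: the hydrogen leaves C6 and ends up on C11. C6-N5 rises to a double bond. The right side of the drawing holds two molecules. One is `[NH2+:5]=[CH-:6]`, just two heavy atoms: C6 with one hydrogen left on it, doubly bonded to N5, which still has its two hydrogens. A plus charge is drawn on N5 and a minus charge on C6. The other is `CC1([CH3:11])CO1`, where the epoxide ring stands as it did and C11 has become a methyl group, so that the ring carbon now bears two methyl groups. What is new at the end is a carbon-nitrogen double bond with drawn charges, and a methyl group where a chain used to be. In the calculation the transition state has a ring of three of the four named atoms, C11, C6 and H6, and C6-N5 lies outside it.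

The nitroso ester comes apart along different lines. C9-N7 breaks, and the nitroso group leaves C9. C1-O4 breaks, and the methoxy oxygen leaves the carbonyl carbon with its methyl group. O4-N7 forms, and these two departing groups are joined to one another. C1-C9 rises to a double bond. On the right stands `C[O:4][N:7]=O`, methyl nitrite, in which O4 lies between the methyl group and N7, and N7 keeps its double bond to oxygen. Beside it stands `C=[C:9]=[C:1]=O`, a chain of three carbons and one oxygen linked by three double bonds: the methylene end, then C9, then C1, then the old carbonyl oxygen. What is new at the end is a nitrogen-oxygen single bond and an unbroken run of double bonds. The reacting atoms C1, O4, N7 and C9 make up a ring of four atoms at the transition state.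

Set next to each other, the two drawings share a tally. Each starts from one neutral molecule and ends with two. Each cuts two bonds, makes one, and turns a fourth from single to double. Beyond that they part ways. The amino epoxide has seven heavy atoms and the nitroso ester eight. The first reaction shifts a hydrogen between two neighbouring carbons and leaves its three-membered ring alone, and it ends with charges drawn on one product. The second reaction shifts a nitroso group from carbon to oxygen, and its products carry no drawn charges. The groups differ too: an amine and an epoxide in one, a nitroso group, an alkene and an ester in the other. Going through both drawings bond by bond, one finds that one or more of the bonds that form or break in the first reaction end at a hydrogen atom, in the second reaction none does; both start from one molecule and end as more than one; the two are paired because their electronic barriers lie within 5.0 kcal/mol, their heavy atoms within three, they share no molecule and are not of one class.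

All barriers here stand at ωB97M-V/def2-TZVP on geometries from B3LYP-D3(BJ)/def2-SVP in the gas phase; each barrier is counted from the minimum at the reactant end of the path. Temperature 298.15 K; zero-point and thermal terms from a frequency calculation at B3LYP-D3(BJ)/def2-SVP. Take the amino epoxide and then the nitroso ester. From electronic energy to free energy, the first reaction's barrier in kcal/mol reads 79.3 (electronic energy), 74.2 (zero-point energy added), 74.6 (enthalpy), 74.1 (free energy, harmonic, 1 atm), 73.8 (free energy, low modes after Grimme, 1 M). The second reaction's barrier in kcal/mol: electronic energy 78.3; with zero-point energy 74.9; enthalpy 75.3; free energy (harmonic, 1 atm) 74.6; free energy (low modes after Grimme, 1 M) 74.5.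

Each drawing opens with a single molecule on its left side. From 1 atm to 1 M neither free-energy barrier moves: in each reaction one species becomes one saddle point. What is left of the last step once the standard state is set aside, about -0.2 in the first reaction and about -0.1 kcal/mol in the second, is the low modes' treatment after Grimme.

The two barriers lie within 1.0 kcal/mol of each other at both ends of the series, in electronic energy and in free energy (low modes after Grimme, 1 M). Step by step, the first reaction's barrier less the second's changes by -1.7 with zero-point energy, by 0.0 on the way to enthalpy, by +0.2 on the way to free energy and by -0.2 kcal/mol in the last step: together -1.7 kcal/mol, from +1.0 kcal/mol in electronic energy to -0.7 kcal/mol in free energy (low modes after Grimme, 1 M); a plus raises the first reaction's barrier against the second's. Of the four steps zero-point energy moves the gap most; among pairs of this kind (a hydrogen at the changing bonds in one reaction alone; both from one molecule to more than one) drawn as this one is, computed alike, in which one step leads at all, it is that step in 81 of every 100. Adding zero-point energy moves the first reaction's barrier by -5.1 and the second reaction's by -3.4 kcal/mol: the first reaction's step is the lower by 1.7 kcal/mol.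

C6-H6 sits in the side chain of the amino epoxide, on the carbon that carries the amine group. The first reaction has eleven modes above 2,500 cm-1 in the reactant and ten at the saddle point; the second has five and five; in both the first count equals the number of bonds to hydrogen atoms; the first reaction has one such mode fewer at its saddle point and one bond to hydrogen that breaks, C6-H6; the second reaction has none fewer and none that breaks. Taking the stretches of those bonds to hydrogen on one side and everything else on the other, the modes above 2,500 cm-1 move the first reaction's barrier by -4.1 and the second's by -0.6 kcal/mol: the first reaction's part is the lower by 3.5 kcal/mol; all other modes together move the first's by -1.0 and the second's by -2.8 kcal/mol. For our pair, the amino epoxide beside the nitroso ester, the zero-point step is the lower where a hydrogen is among the atoms whose bonds form or break, as in 82 of 100 pairs of this kind; here every pair of the kind is counted, whichever step leads, and only the two zero-point steps are compared. Stretches of bonds to hydrogen make up the modes above 2,500 cm-1; the first reaction's saddle point has one such stretch fewer than the reactant, that of the bond to hydrogen that breaks, and that stretch's zero-point energy comes off the barrier; the modes above 2,500 cm-1 put 3.5 kcal/mol between the two zero-point steps, and all other modes together take back 1.8 kcal/mol of it.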